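The forecaster could see the two drawn structures, the list of bonds that change, and the level and medium of the calculation; no computed energy, length or bond order was available to it. The reactant `C=C(C)[C:1](O)([C-:2]=[NH2+:3])[CH2:6]O` carries on C1 a hydroxyl group, an isopropenyl group, the hydroxymethyl carbon C6 and the carbon C2, which is drawn with a negative formal charge beside a positively charged N3. In the product `C=C(C)/[C:1](O)=[C:2](\[NH2:3])[CH2:6]O` the formal charges are gone and the hydroxymethyl group stands on C2. Two bonds are therefore made and unmade as drawn: C6-C2 forms and C6-C1 breaks. The three reacting atoms C1, C2 and C6 make up a ring of three atoms at the transition state.

The forecaster reasoned that C2 amounts to a carbene centre fed by the lone pair of the neighbouring nitrogen. It reasoned that such a centre would accept a migrating alkyl group only reluctantly, so that the shift should cost more than a migration onto a bare carbene carbon. Against this the forecaster argued that origin and terminus are neighbours and that the bridged arrangement would be compact. The hydroxyl group on C1 was expected to support the positive character developing there as the old bond loosens. The forecaster thought that the new double bond, the loss of the formal charges and the conjugation in the product would help as well. Weighing the two sides, the forecaster expected a barrier of middling height. For the geometry, the migrating carbon was expected to bridge the two carbons roughly symmetrically. The forecaster reasoned that cleavage from C1 should run slightly ahead of bond making at C2, so that the forming bond should be the longer of the two partial bonds. With both partial bonds alike in length, the forecaster judged that the transition state would be central.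

The calculation locates a saddle point with a single imaginary frequency of 430i cm-1, and the path runs in one stage. In its geometry, C6-C2 at the transition state, 2.04 Å, is shorter than C6-C1, 2.14 Å. The forecaster's guess that the forming bond would be the longer of the two does not hold. For reference, the calculation gives C6-C1 measuring 1.56 Å at the reactant end of the path and C6-C2 measuring 1.51 Å at the product end of the path. For the electronic side, by bond order is meant the Wiberg bond order in the IAO basis, by charge the IAO charge, at B3LYP-D3(BJ)/def2-SVP. The calculation gives C6-C2 with a bond order of 0.41 at the transition state and C6-C1 with a bond order of 0.34. Expressed as progress, on average the two forming and breaking bonds stand at 52% of their change in bond order. The question of height comes next, and what follows is electronic energy at ωB97M-V/def2-TZVP on geometries from B3LYP-D3(BJ)/def2-SVP in the gas phase wherever nothing else is named, with each barrier counted from the minimum at the reactant end of the path. The calculation gives a barrier of 32.0 kcal/mol in electronic energy above the minimum at the reactant end of the path at ωB97M-V/def2-TZVP//B3LYP-D3(BJ)/def2-SVP in the gas phase. Across the whole step it gives a reaction energy of -27.7 kcal/mol in electronic energy between the minima at the two ends of the path at ωB97M-V/def2-TZVP//B3LYP-D3(BJ)/def2-SVP in the gas phase.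

On the barrier: the blind forecast of 18.0 kcal/mol for the barrier in electronic energy above the minimum at the reactant end of the path at ωB97M-V/def2-TZVP//B3LYP-D3(BJ)/def2-SVP in the gas phase came out 14.0 kcal/mol too low. On the new bond: the blind forecast of 2.05 Å for C6-C2 at the transition state came out 0.01 Å too long, which counts as a hit. On the old bond: the forecast of 1.95 Å for C6-C1 came out 0.19 Å too short. On the position of the saddle point: the blind forecast that the transition state would be central holds: the transition state is central.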